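Which orientation of `C=CCN=[N+]=[N-]` and `C#CCc1ccoc1` gives the lower barrier to the triazole ring?

In `C=CC[N:7]=[N+:4]=[N-:3]` the allyl group sits on N7, N4 is the middle nitrogen and N3 is the bare terminal nitrogen. In `c1cc(C[C:1]#[CH:9])co1` the triple bond joins C1 to C9. C9 bears only a hydrogen, while C1 bears a methylene group that leads to a furan ring. Each partner thus has one substituted and one unsubstituted reacting end.

Two bonds must form, and these ends can pair in two ways. One way is `C=CC[N:7]=[N+:4]=[N-:3].c1cc(C[C:1]#[CH:9])co1>>C=CC[n:7]1[n:4][n:3][cH:9][c:1]1Cc1ccoc1`: N7-C1 and N3-C9 form, and the product `C=CCn1nncc1Cc1ccoc1` has the allyl group and the furan-bearing methylene group on neighbouring ring atoms. This is the substituted carbon at substituted nitrogen path. The other way is `C=CC[N:7]=[N+:4]=[N-:3].c1cc(C[C:1]#[CH:9])co1>>C=CC[n:7]1[n:4][n:3][c:1](Cc2ccoc2)[cH:9]1`: N7-C9 and N3-C1 form, and in `C=CC[n:7]1[cH:9][c:1](Cc2ccoc2)[n:3][n:4]1` the ring atom C9 stands between N7 and C1. This is the substituted carbon at terminal nitrogen path. The same five atoms make up the new ring in both products.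

From the structures one would expect the electronic bias to be small. The forecaster reasoned that the weakly donating alkyl substituent would polarize the occupied pi orbital of the alkyne toward C9. It mistakenly reasoned that pairing C9 with N7 and C1 with N3 would then give the better orbital match, when that polarization in fact matches C9 with N3, the electrophilic end of the azide. The forecaster pictured the allyl group on N7 and the furylmethyl group on C1 approaching one another across the forming N7-C1 bond. In the rival orientation the two groups should stay apart. The forecaster judged that each effect would be small and, from the orbital match it had assumed, that both would favour the same path. The forecaster expected that the substituted carbon at terminal nitrogen path would have the lower barrier. It guessed a definite size for the gap as well.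

Unless the sentence names something else, read every energy as electronic energy at ωB97M-V/def2-TZVP on geometries from B3LYP-D3(BJ)/def2-SVP in the gas phase and every barrier as measured from the separated molecules. The blind forecast that the substituted carbon at terminal nitrogen path would have the lower barrier does not hold: the barrier in electronic energy above the separated molecules at ωB97M-V/def2-TZVP//B3LYP-D3(BJ)/def2-SVP in the gas phase on the substituted carbon at substituted nitrogen path, 17.7 kcal/mol, is lower than that on the substituted carbon at terminal nitrogen path, 19.4 kcal/mol. On the size of the gap, the blind forecast of 1.3 kcal/mol for the gap by which the substituted carbon at terminal nitrogen path would lie below the other, both barriers taken in electronic energy above the separated molecules at ωB97M-V/def2-TZVP//B3LYP-D3(BJ)/def2-SVP in the gas phase, came out 3.0 kcal/mol too large.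

Set side by side, the barrier in electronic energy above the separated molecules at ωB97M-V/def2-TZVP//B3LYP-D3(BJ)/def2-SVP in the gas phase of the substituted carbon at substituted nitrogen path lies 1.7 kcal/mol below that of the substituted carbon at terminal nitrogen path. The substituted carbon at substituted nitrogen path is favoured over the substituted carbon at terminal nitrogen path, of the paths computed.

Next come the transition states, with N7, N4, N3, C1 and C9 in a ring of five atoms on the substituted carbon at substituted nitrogen path. Charges are IAO charges and bond orders are Wiberg bond orders in the IAO basis, at B3LYP-D3(BJ)/def2-SVP. The transition state is early in both paths.

How do the two forming bonds compare within each path? At the transition state of the substituted carbon at substituted nitrogen path, N3-C9 and N7-C1 are about equally far along, with a synchronicity of 0.93 at the transition state of the substituted carbon at substituted nitrogen path. In that structure the alkyne carbons show C1 with a charge of 0.00 e at the transition state of the substituted carbon at substituted nitrogen path and C9 with a charge of -0.23 e.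

At the transition state of the substituted carbon at terminal nitrogen path, N7-C9 and N3-C1 are about equally far along, with a synchronicity of 0.99 at the transition state of the substituted carbon at terminal nitrogen path. Here the alkyne carbons show C9 with a charge of -0.20 e at the transition state of the substituted carbon at terminal nitrogen path and C1 with a charge of -0.04 e.

Across the two paths, the synchronicity at the transition state of the substituted carbon at terminal nitrogen path, 0.99, is larger than that at the transition state of the substituted carbon at substituted nitrogen path, 0.93. The two paths are about the same in the mean share of their change in bond order that the two forming bonds have made, the charge on N7 and the charge on N3, all at the transition state.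

For the two products, the reaction energy in electronic energy between the separate, relaxed molecules of the two sides at ωB97M-V/def2-TZVP//B3LYP-D3(BJ)/def2-SVP in the gas phase on the substituted carbon at terminal nitrogen path, -76.5 kcal/mol, and that on the substituted carbon at substituted nitrogen path, -77.3 kcal/mol, are about the same.

Last comes the pair of barriers at the level of the geometries: the barrier in electronic energy above the separated molecules at B3LYP-D3(BJ)/def2-SVP in the gas phase on the substituted carbon at substituted nitrogen path, 10.9 kcal/mol, is lower than that on the substituted carbon at terminal nitrogen path, 13.3 kcal/mol.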